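`COC/[CH:4]=[CH:8]/[CH2:3][O:7][C:6]#[N:5]>>COC[C@H:4]([CH:8]=[CH2:3])[N:5]=[C:6]=[O:7]`

`c1ccc(/[CH:4]=[CH:8]/[CH2:3][O:7][C:6]#[N:5])cc1>>c1ccc([C@H:4]([N:5]=[C:6]=[O:7])[CH:8]=[CH2:3])cc1`

One class holds both reactions shown: taken from left to right as drawn, either one is a [3,3]-sigmatropic rearrangement of an allylic cyanate or thiocyanate to an isocyanate or isothiocyanate.

The methoxymethyl member and the phenyl member have one labelled chain in common: on the left-hand side each is an allylic cyanate, with C4 and C8 the alkene carbons, C3 the methylene carbon, and O7, C6 and N5 the cyanate group on C3. On the right-hand side each is an isocyanate, with N5, C6 and O7 the isocyanate group on C4, and with C8 and C3 a terminal alkene on C4. In both members N5-C4 is a new bond, and O7-C3 is lost. C3-C8 rises to a double bond, C8-C4 drops to a single bond, and C6-O7 rises to a double bond; N5-C6, triple on the left-hand side, is double on the right-hand side. The one group changed is the substituent on C4: a methoxymethyl group in the methoxymethyl member, a phenyl group in the phenyl member. The methoxymethyl group joins C4 through its methylene carbon, with the ether oxygen beyond it; the phenyl group joins C4 through a ring carbon. C4 is an atom whose bonds change, and the group stands directly on it on both sides: on an alkene carbon on the left-hand side, and on the carbon bearing N5 on the right-hand side.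

Lower means more negative or less positive, and a lower member is named only where the two differ by more than 1.0 kcal/mol; gas phase and electronic energy are common to the four reaction energies; reactants and products keep the structures optimised at B3LYP-D3(BJ)/def2-SVP, at whichever level their energy is computed; for both members the reaction energy is taken between the reactant and the product, each at its lowest located minimum, right-hand side less left-hand side.

The reaction energies at B3LYP-D3(BJ)/def2-SVP are -30.4 kcal/mol (the methoxymethyl member) and -25.9 kcal/mol (the phenyl member): the methoxymethyl member is lower in reaction energy by 4.5 kcal/mol.

At B3LYP-D3(BJ)/def2-TZVP the reaction energy of the methoxymethyl member is -28.4 kcal/mol and that of the phenyl member -23.8 kcal/mol; the difference comes to 4.6 kcal/mol, and the lower value belongs to the methoxymethyl member.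

The difference, the phenyl member's reaction energy less the methoxymethyl member's, is itself a reaction energy: that of a formal exchange, the phenyl member's reaction run forwards and the methoxymethyl member's run backwards.

On going from B3LYP-D3(BJ)/def2-SVP to B3LYP-D3(BJ)/def2-TZVP the reaction energy of the methoxymethyl member shifts by +2.0 kcal/mol, the one of the phenyl member by +2.1 kcal/mol; the difference between the two changes by 0.1 kcal/mol, from +4.5 kcal/mol to +4.6 kcal/mol.

For this class the count runs over 206 pairs, which draw on 148 reactions: signs aside, the median is 2.3 kcal/mol for a reaction energy's shift and 0.4 kcal/mol for a difference's change, and 0.8 kcal/mol bounds the change in eight pairs out of ten; ranking is possible at B3LYP-D3(BJ)/def2-SVP for 152 pairs: at B3LYP-D3(BJ)/def2-TZVP the ranking comes out the same in 145, opposite in none, too close to call in 7; this pair was itself counted.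

If a further pair from the class is to be judged, the difference at B3LYP-D3(BJ)/def2-TZVP can be put equal to the one at B3LYP-D3(BJ)/def2-SVP, a rule that is off by 0.8 kcal/mol or less eight times out of ten; the lower member stays the lower in 145 of 152 pairs that can be ranked; for a single reaction energy the median shift is 2.3 kcal/mol, two times the difference's 0.4 kcal/mol or more; whether either level is right in itself, these counts do not say.

In this pair the difference changes by 0.1 kcal/mol, within the rule's 0.8 kcal/mol; at B3LYP-D3(BJ)/def2-SVP as at B3LYP-D3(BJ)/def2-TZVP, the lower reaction energy belongs to the methoxymethyl member.

How often such an estimate holds was counted on some computed cases of the class; for further cases it may hold less often.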